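`[H]/N=C(/C)C1C[CH:4]1[C:6](=O)[NH2:9]`

Which of C4-H9, N9-H9 and C4-C6 has to be made, and which broken, in `[H]/N=C(/C)C1C[CH:4]1[C:6](=O)[NH2:9]>>[H]/N=C(/C)C1C[CH2:4]1.O=[C:6]=[NH:9]`? Its class: steps of two public data sets, computed anew, in which bonds between the same elements form, break and change their order in the same pattern.

C4-H9 is the new bond. N9-H9 breaks and C4-C6 breaks, so two bonds are lost, and H9 passes from N9 to C4. C6-N9 rises to a double bond.

What stands at these atoms in the reactant? The molecule is a primary amide on a ring of three carbons. C4 is a member of that ring, and besides its two ring bonds it bears one hydrogen and C6, the amide carbon. C6 bears a doubly bonded oxygen and N9. N9 bears H9 and a second hydrogen.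

What else does the molecule carry? The ring carbon next to C4 bears an imine group: a carbon with a methyl group and a doubly bonded nitrogen, which has its own hydrogen. The third ring carbon is a methylene. As drawn, the imine group, the methyl group and the ring bonds stand unchanged on both sides of the reaction.

Which atoms take part at the saddle point? C4, C6, N9 and H9 are the reacting atoms, and there they form a ring of four atoms.

What is new in the products? C4 now bears two hydrogens, the former H9 among them, and the ring carries the imine group as its one substituent. C6 and N9 leave as isocyanic acid, in which C6 bears the oxygen and N9 by double bonds and N9 bears one hydrogen.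

Gas phase, electronic energies, barriers from the minimum at the reactant end of the path; the geometries come from B3LYP-D3(BJ)/def2-SVP. The barrier of this step: 77.1 kcal/mol at B3LYP/def2-SVP; 76.5 kcal/mol at B3LYP-D3(BJ)/def2-SVP; the move, -0.6 kcal/mol. In its class, 175 steps computed alike, the same change comes to 0.0 kcal/mol in the median and to between -0.5 kcal/mol and +0.6 kcal/mol in eight of ten: this step lies under the lower end of that span. The class's median move, 0.0 kcal/mol, is small: what counts on a next step of this class computed alike is the allowance: the barrier at B3LYP/def2-SVP with the median added came within 0.6 kcal/mol of the barrier at B3LYP-D3(BJ)/def2-SVP in eight of ten or more of these steps. On this step itself 77.1 kcal/mol with the median added gives 77.1 kcal/mol, 0.6 kcal/mol from the 76.5 kcal/mol at B3LYP-D3(BJ)/def2-SVP: within that allowance; that allowance is the span's longer side: a step can lie beyond the nearer end of the span and within the allowance; taken as it is, the barrier at B3LYP/def2-SVP misses that at B3LYP-D3(BJ)/def2-SVP by 0.6 kcal/mol; this step is itself among the 175 steps counted.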